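I start from the reactant, `C[C:7](=O)[N@H+:4]([O-:9])[C:2]#N`. N4 carries four things: a hydrogen, the oxide oxygen O9, the acetyl carbonyl carbon C7 and the cyano carbon C2. N4 is drawn with a positive formal charge, O9 with a negative one. They are direct neighbours.

Now the product, `C[C:7](=O)[NH:4][O:9][C:2]#N`. The cyano group has moved over. C2 sits on O9 there, and both formal charges are gone. I commit to the bookkeeping. O9-C2 forms. N4-C2 breaks. The link between N4 and O9 stays as drawn. C2 shifts from one atom to the atom next door, so the reacting atoms N4, O9 and C2 form a ring of three atoms at the transition state.

What is open? How close has C2 come to O9 at the saddle point? How much has its hold on N4 changed? Where between the two ends does the saddle point lie?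

Geometry is my next stop. The optimised saddle point has lengths of 1.66 Å for O9-C2 and 1.43 Å for N4-C2 at the transition state. For reference I note N4-C2 measuring 1.42 Å at the reactant end of the path and O9-C2 measuring 1.30 Å at the product end of the path.

Next, how much bonding is there? A convention is needed: bond orders are Wiberg bond orders in the IAO basis and charges are IAO charges. At the saddle point, O9-C2 has covered 35% of the way to its product bond order at the transition state, and N4-C2 has covered 16% of the way to its product bond order. Across both, the two forming and breaking bonds have made 25% of their change in bond order on average. On position, this is an early transition state.

Does the oxide oxygen hand over charge on the way? The analysis assigns a charge of -0.62 e on O9 at the reactant end of the path and a charge of -0.43 e on O9 at the transition state.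

Now the energies. The convention: barriers are counted from the minimum at the reactant end of the path; unless something else is named they are given in electronic energy, in the gas phase, at B3LYP-D3(BJ)/def2-SVP. How high is the climb? In the calculation, the barrier in electronic energy above the minimum at the reactant end of the path in the gas phase, always with the saddle point and the minima on both sides as optimised at B3LYP-D3(BJ)/def2-SVP, comes to 17.7 kcal/mol at B3LYP-D3(BJ)/def2-SVP, 19.9 kcal/mol at M06-2X/def2-TZVP and 19.6 kcal/mol at ωB97M-V/def2-TZVP. Where does the step end? The far side of the path lies at a -37.7 kcal/mol reaction energy in electronic energy between the minima at the two ends of the path at B3LYP-D3(BJ)/def2-SVP in the gas phase.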